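`C[O:6][C@@H:9](C)[CH2:8]O`

Read off the drawing, the reacting atoms of the reactant, an ether and alcohol in one molecule, are neighbours: C9 carries the methoxy group through O6, a methyl group and H9, and bonded to it stands C8, a methylene carbon with a hydroxyl group. The reaction as drawn is `C[O:6][C@@H:9](C)[CH2:8]O>>C[O+:6]=[C-:9]C.O[CH3:8]`. The class of this step gathers steps that start from one molecule, drawn from two public data sets and recomputed at one level, in each of which, as here, a carbon-hydrogen bond forms, a carbon-carbon bond breaks, a carbon-hydrogen bond breaks and a carbon-oxygen single bond becomes a double bond. Of a structure only the changing bonds, and which of them have an atom in common, decide on membership; 10 non-hydrogen atoms is the largest member's size. Two of the four bonds at C9 are lost: C9-H9 breaks and C9-C8 breaks. The hydrogen H9 is bonded to C9 alone in the reactant and to C8 alone on the product side, where C8-H9 forms. O6 is bonded to C9 on both sides of the arrow, and O6-C9 rises to a double bond. With C9-C8 gone, the carbon chain is parted between the two reacting carbons, and one molecule gives two. At the saddle point C8, C9 and H9 form a three-membered ring, with O6 outside it. What is new in `C[C-:9]=[O+:6]C` is a two-coordinate carbon: C9 bears the methyl group and the double bond to O6, with a formal negative charge, while O6 carries a formal positive charge beside its own methyl group. What is new in `[CH3:8]O`, methanol, is a third hydrogen on C8. The two barriers are taken from the minimum at the reactant end of the path; one level serves throughout, B3LYP-D3(BJ)/def2-SVP, for geometries and harmonic frequencies too; free energies are for an ideal gas at 1 atm, 298.15 K; in this class one molecule passes through the saddle point. To reach a free energy of activation the electronic barrier is corrected for zero-point energy, for thermal enthalpy and, through minus the temperature times its change, for entropy. A correction of -4.8 kcal/mol leads from this step's barrier of 77.8 kcal/mol in electronic energy to 73.0 kcal/mol in free energy. -0.1 kcal/mol is the entropy term by itself: translation and nearly all rotation of the single molecule carry through to the saddle point unchanged. 199 of this class's steps give a median correction of -4.2 kcal/mol; their middle four fifths span -6.1 kcal/mol to -3.2 kcal/mol; the step told here lies inside that range. With 4.2 kcal/mol taken off, the electronic barrier met the barrier in free energy within 1.9 kcal/mol in at least four of five counted steps; the same serves for a further step of the class. Tried on this step: 77.8 kcal/mol with 4.2 kcal/mol taken off comes to 73.6 kcal/mol; the calculation gives 73.0 kcal/mol: 0.6 kcal/mol off, inside the margin.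

How often such an estimate holds was counted on some computed cases of the class; for further cases it may hold less often.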